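Which bonds between the labelled atoms have to be made and broken in `c1ccc([N+:5](=[CH2:4])[O-:2])cc1.N#CC[CH:9]=[CH2:1]>>N#CC[C@@H:9]1[CH2:4][N:5](c2ccccc2)[O:2][CH2:1]1`?

As drawn, from left to right, this step is a 1,3-dipolar cycloaddition of a nitrone to an alkene.

Two bonds have to be made, C4-C9 and O2-C1, and no bond is broken outright: C4-N5 drops to a single bond, and C9-C1 drops to a single bond. In the nitrone `[CH2:4]=[N+:5]([O-:2])c1ccccc1`, N5 carries the formal positive charge, a phenyl group, the oxygen O2 with the formal negative charge, and a double bond to the methylene carbon C4. The alkene `[CH2:1]=[CH:9]CC#N` has a terminal methylene carbon C1 and a carbon C9 that bears one hydrogen and a cyanomethyl group. The product `N#CC[C@H:9]1[CH2:1][O:2][N:5](c2ccccc2)[CH2:4]1` is a neutral five-membered ring with the atoms in the order C1, O2, N5, C4, C9; the phenyl group stands on N5, and the cyanomethyl group stands on C9, which is drawn as a stereocentre. The transition state of this step is endo, with the cyanomethyl group as the reference group.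

Every barrier is taken from the separated molecules; nothing was optimised in a solvent model: the gas-phase geometries are kept, and the energy in such a model is computed on them as they are; the level is B3LYP-D3(BJ)/def2-SVP throughout, and the kind of energy is electronic. In a conductor-like polarizable continuum model of acetonitrile this step's barrier is 5.6 kcal/mol; in the SMD (solvation model based on density) continuum model of acetonitrile it is 4.8 kcal/mol: the change of model shifts the barrier by -0.8 kcal/mol. Across the 513 steps counted in this class, eight of ten shifts lie from -1.0 kcal/mol to -0.1 kcal/mol, around a median of -0.6 kcal/mol; this step belongs to those counted and lies within that span. With a further step of the class in view, the barrier in the SMD model of acetonitrile is estimated as the one in the conductor-like model of acetonitrile less 0.6 kcal/mol, plus or minus 0.5 kcal/mol, the farthest that the span runs from its median; the margin is as wide as the shift scatters in the class and says nothing of a model's accuracy; the margin of this class is larger than half of its median shift (0.5 kcal/mol against 0.6 kcal/mol): in eight of ten counted steps the barrier shifts the same way, by -1.0 kcal/mol at one end and -0.1 kcal/mol at the other. Carried out on this step, the rule gives 5.6 kcal/mol less 0.6 kcal/mol, that is 5.0 kcal/mol, beside 4.8 kcal/mol computed in the SMD model of acetonitrile, so that 0.2 kcal/mol lies between the two, inside the margin; without the 0.6 kcal/mol of the rule the gap is 0.8 kcal/mol.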